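The bonds to be made and broken are read off the labelled reaction `C[C:9](C[C:1](C)(C)[CH:3]=O)=[O:4]>>C[C@@:9]1([O:4][CH:3]=O)C[C:1]1(C)C`. The steps classed with this one are steps that start from one molecule, taken from two public data sets and computed anew; they share one pattern of bonds with it: a carbon-carbon bond forms, a carbon-oxygen bond forms, a carbon-carbon bond breaks and a carbon-oxygen double bond becomes a single bond. The class takes in which changing bonds share an atom and leaves out all else in a structure; in size the members go up to 10 non-hydrogen atoms. The bonds C1-C9 and C3-O4 form, C1-C3 breaks, and C9-O4 drops to a single bond. The reactant is an open-chain molecule with a ketone group and an aldehyde group. Its ketone carbon C9 bears a methyl group, the doubly bonded oxygen O4 and a methylene group. That methylene group links C9 to C1, a quaternary carbon that carries two methyl groups. The fourth substituent of C1 is C3, the aldehyde carbon, which bears one hydrogen and its own doubly bonded oxygen. C1 and C9 stand one methylene carbon apart in the chain, and the aldehyde carbon C3 and the ketone oxygen O4 belong to different carbonyl groups. At the saddle point the reacting atoms C1, C3, O4 and C9 form a ring of four atoms. The product is a cyclopropyl formate: the bond C1-C9 closes a three-membered ring with the methylene carbon, C9 is a stereocentre as drawn and bears the methyl group and the ester oxygen O4, C1 bears two methyl groups, and C3 is the formyl carbon of the ester group. One level throughout, B3LYP-D3(BJ)/def2-SVP, gas phase, geometries and harmonic frequencies included; in this class one molecule passes through the saddle point; each barrier is taken from the minimum at the reactant end of the path. The energy that vibrations keep at absolute zero, the zero-point energy, differs between starting point and saddle point: that difference is added to the electronic barrier. A correction of -1.4 kcal/mol leads from this step's barrier of 67.9 kcal/mol in electronic energy to 66.5 kcal/mol with zero-point energy. 118 steps of the class are counted: their median correction is -2.3 kcal/mol, and four of five run from -3.8 kcal/mol to -1.5 kcal/mol; this step's correction lies over that range. A margin of 1.5 kcal/mol around the electronic barrier less 2.3 kcal/mol took in at least four in five of these steps: keep it for a further step. 67.9 kcal/mol less 2.3 kcal/mol leaves 65.6 kcal/mol; computed: 66.5 kcal/mol; the gap, 0.9 kcal/mol, lies inside the margin; the margin is the longer of that range's two sides from the median, so a step beyond the end nearer the median can still lie inside it.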